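`C[S:8]C.C[CH2:5][F:7]`

Start with what sits where. S8 carries two methyl groups and nothing else. C5 is a methylene carbon with one methyl group and F7 on it, so it is the only carbon here that bears a halogen. Both partners are neutral as drawn. The whole step: `C[S:8]C.C[CH2:5][F:7]>>C[S+:8](C)[CH2:5]C.[F-:7]`. As drawn, from left to right, this step is a bimolecular alkylation of a sulfide by an alkyl halide to a sulfonium salt. Two bonds change in it: S8-C5 forms and C5-F7 breaks. The right side has a positive charge on S8 and a free fluoride, so two neutral molecules become a cation and an anion.

What would one guess from these structures alone? The forecaster reasoned that the leaving group would be the decisive feature. A short, very strong carbon-fluorine bond should need considerable stretching before sulfur could take over. The forecaster argued that this would raise the barrier. The forecaster thought a soft, polarizable sulfur would share its lone pair easily. The forecaster judged that the single methyl group on C5 would keep the transition state accessible. For the energy balance, the forecaster reasoned that a strong carbon-fluorine bond would be traded for a weaker, charged carbon-sulfur bond. The forecaster assumed that solvation of the small fluoride would recover much of that cost but not all. The step should therefore stay uphill in electronic energy even with solvation counted in.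

Now the height of the climb, and first what its number is counted in. Energies are given in electronic energy at ωB97M-V/def2-TZVP//B3LYP-D3(BJ)/ma-def2-SVP (with p functions on hydrogen) in a conductor-like polarizable continuum model of acetonitrile, unless something else is named, and a barrier is counted from the separated molecules; the geometries were optimised in that medium too. For this saddle point the calculation gives a barrier in electronic energy above the separated molecules at ωB97M-V/def2-TZVP//B3LYP-D3(BJ)/ma-def2-SVP (with p functions on hydrogen) in a conductor-like polarizable continuum model of acetonitrile that comes to 34.5 kcal/mol. The blind forecast of 33.0 kcal/mol for the barrier in electronic energy above the separated molecules at ωB97M-V/def2-TZVP//B3LYP-D3(BJ)/ma-def2-SVP (with p functions on hydrogen) in a conductor-like polarizable continuum model of acetonitrile lies 1.5 kcal/mol under the calculated value and counts as a hit.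

Same saddle point, other zero. Note to self: write the zero beside each barrier I copy down. The two partners also form a complex at the reactant end of the path, and from there the climb comes out as a barrier in electronic energy above the complex of the two partners at ωB97M-V/def2-TZVP//B3LYP-D3(BJ)/ma-def2-SVP (with p functions on hydrogen) in a conductor-like polarizable continuum model of acetonitrile that comes to 36.5 kcal/mol. Counted from the complex of the two partners the barrier in electronic energy at B3LYP-D3(BJ)/ma-def2-SVP (with p functions on hydrogen) in a conductor-like polarizable continuum model of acetonitrile is 2.4 kcal/mol higher than counted from the separated molecules. Keep basis-set superposition in mind: with a double-zeta basis, partners that sit close use each other's basis functions, so the complex and the saddle point both come out a few kcal/mol too low relative to the separated molecules.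

Next comparison: the structures stay as they are and the method changes. Keeping the structures of the saddle point and of the minima on both sides as B3LYP-D3(BJ)/ma-def2-SVP (with p functions on hydrogen) gave them, the barrier in electronic energy above the separated molecules in a conductor-like polarizable continuum model of acetonitrile is 27.0 kcal/mol at B3LYP-D3(BJ)/ma-def2-SVP (with p functions on hydrogen), 32.2 kcal/mol at PBE0-D3(BJ)/def2-TZVP, 34.9 kcal/mol at ωB97X-D/def2-TZVP and 34.5 kcal/mol at ωB97M-V/def2-TZVP.

Solvent comes last, three media in turn. Going from the gas phase to a conductor-like polarizable continuum model of dichloromethane at B3LYP-D3(BJ)/ma-def2-SVP (with p functions on hydrogen), both on the geometries optimised in a conductor-like polarizable continuum model of acetonitrile, in electronic energy, lowers the barrier, counted from the separated molecules, by 14.3 kcal/mol. Next, going from the gas phase to a conductor-like polarizable continuum model of acetonitrile at B3LYP-D3(BJ)/ma-def2-SVP (with p functions on hydrogen), both on the geometries optimised in a conductor-like polarizable continuum model of acetonitrile, in electronic energy, lowers the barrier, counted from the separated molecules, by 16.1 kcal/mol. And going from the gas phase to a conductor-like polarizable continuum model of water at B3LYP-D3(BJ)/ma-def2-SVP (with p functions on hydrogen), both on the geometries optimised in a conductor-like polarizable continuum model of acetonitrile, in electronic energy, lowers the barrier, counted from the separated molecules, by 16.4 kcal/mol.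

Now where the step leads. The step ends with a reaction energy in electronic energy between the separate, relaxed molecules of the two sides at ωB97M-V/def2-TZVP//B3LYP-D3(BJ)/ma-def2-SVP (with p functions on hydrogen) in a conductor-like polarizable continuum model of acetonitrile that comes to 22.5 kcal/mol. The blind forecast of 12.0 kcal/mol for the reaction energy in electronic energy between the separate, relaxed molecules of the two sides at ωB97M-V/def2-TZVP//B3LYP-D3(BJ)/ma-def2-SVP (with p functions on hydrogen) in a conductor-like polarizable continuum model of acetonitrile lies 10.5 kcal/mol under the calculated value. The path itself has a reaction energy in electronic energy between the minima at the two ends of the path at ωB97M-V/def2-TZVP//B3LYP-D3(BJ)/ma-def2-SVP (with p functions on hydrogen) in a conductor-like polarizable continuum model of acetonitrile that comes to 11.1 kcal/mol. The same path carries a reaction energy in electronic energy between the minima at the two ends of the path at B3LYP-D3(BJ)/ma-def2-SVP (with p functions on hydrogen) in a conductor-like polarizable continuum model of acetonitrile that comes to 7.8 kcal/mol.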